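The forecaster thought of charge before anything else: a reactant carrying separated charges in the gas phase should be a very high-energy arrangement. The structures behind that thought are these: `CC(C)(C)O[C@:7](Oc1ccccc1)([N@H+:10]1C[C@@H]2ONC(=O)[C@@H]2[C@H]1C(=O)O)[O-:2].[O:5]=[c:8]1cccc[nH:11]1>>[C@@:7]([N:10]1[C@H](C(=O)O)[C@@H]2[C@@H](ONC2=O)C1)([OH:2])(Oc1ccccc1)OC(C)(C)C.[OH:5][c:8]1cccc[n:11]1`. The step is a proton relay through 2-pyridone which converts a zwitterionic tetrahedral adduct into the neutral one.

What can be read off the drawing alone? In the substrate, C7 carries O2, which bears the negative charge, along with a tert-butoxy group, a phenoxy group and N10. N10 bears H10 and the positive charge. In the pyridone, N11 bears H11, and O5 is doubly bonded to C8. Two bonds form, O2-H11 and H10-O5, and two break, N10-H10 and N11-H11. Two questions need an answer: how high the barrier is, and where H11 sits between N11 and O2 at the saddle.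

The forecaster reasoned that neutralising both charges would release a great deal of energy. It expected a low barrier from that release, from well-aligned partners and from small motion of the heavy atoms. The forecaster judged that what remained of the barrier should come mainly from keeping the two transfers coordinated. The forecaster pictured the alkoxide oxygen O2 as the driving force. It reasoned that H11 should sit closer to O2 than to N11 at the transition state. The O2-H11 distance would be only moderately longer than a normal hydroxyl bond, and the N11-H11 distance would be clearly stretched.

A sceptic asks next what stands behind any number brought against this. A neural network potential named OrbMol v2 provided energies and coordinates. Counting starts at the minimum on the reactant side, in gas-phase electronic energy; at the start of the path the molecules form a single complex.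

How high, then, is the saddle point? The computation returns a barrier that comes to 7.8 kcal/mol. The blind forecast of 3.0 kcal/mol for the barrier came out 4.8 kcal/mol too low. And what separates the two sides of the step? Here the answer is a -2.4 kcal/mol reaction energy between the path's two minima, with the products still together as one complex. At this level, and between these minima, the step releases less energy than the forecaster expected. The barrier is counted from one conformer and arrangement of the partners, and a lower one may exist.

What about H10, the other hydrogen in the relay? The computed structure shows an N10-H10 length of 1.04 Å at the path's reactant end. Beside it stands an N10-H10 distance of 1.22 Å at the transition state. On the O5 side, the computed values are an H10-O5 distance of 1.29 Å at the saddle and an H10-O5 distance of 0.98 Å at the end of the path.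

Distances alone do not settle how much of each bond is present, and a second measure is needed: the bond orders are Wiberg values, by GFN2-xTB. H10 sits between its two partners with a bond order of 0.52 for N10-H10 at the saddle point and a bond order of 0.36 for H10-O5. H11 carries a bond order of 0.41 for N11-H11 and a bond order of 0.46 for O2-H11. And what of the heavy atoms? The same structure has a bond order of 1.14 for C7-O2, a bond order of 0.82 for N10-C7 and a bond order of 1.31 for O5-C8.

That leaves the question of where H11 sits. On the N11 side the reference value is an N11-H11 distance of 1.04 Å at the reactant end, and next to it stands an N11-H11 distance of 1.30 Å at the saddle point. The forecast of 1.30 Å for N11-H11 turned out right to the printed digit. Toward O2 the reference value is an O2-H11 distance of 0.99 Å at the end of the path, and next to it stands an O2-H11 distance of 1.18 Å at the saddle. The guess of 1.18 Å for O2-H11 turned out right to the printed digit. The potential approximates ωB97M-V/def2-TZVPD. A fit to DFT on steps of this kind lowered the energy of the saddle point by three tenths of a kcal/mol. The electronic energies include no zero-point energy, while a hydrogen moves in this step.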